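`C[C@:7]1(c2cccc(C#N)c2)[CH:3]=[CH:9][O:4]1>>C/[C:7](c1cccc(C#N)c1)=[CH:3]/[CH:9]=[O:4]`

`C[C@@:7]1(c2c(F)c(F)c(F)c(F)c2F)[CH:3]=[CH:9][O:4]1>>C/[C:7](c1c(F)c(F)c(F)c(F)c1F)=[CH:3]/[CH:9]=[O:4]`

As drawn, from left to right, either reaction is a four-electron ring opening of a 2H-oxete.

In the 3-cyanophenyl member and the pentafluorophenyl member alike, the starting molecule is a four-membered ring of three carbons and one oxygen, with one double bond inside the ring. Going round it, C7 is joined to C3, C3 is joined to C9 by the double bond, C9 is joined to O4, and O4 closes the ring back to C7. C3 and C9 each carry one hydrogen. C7 carries a methyl group and an aryl ring, and it has no hydrogen.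

The same bonds change in both reactions. O4-C7 breaks, and no new bond forms between atoms that were apart, so the ring opens to a chain. C3-C7 rises to a double bond, C9-C3 drops to a single bond, and O4-C9 rises to a double bond.

The one group that differs is the aryl ring on C7, which is one end of the bond that breaks. In the 3-cyanophenyl member it is a benzene ring with a cyano group at the meta position. In the pentafluorophenyl member it is a benzene ring with fluorine on all five free ring carbons. The cyano group and the fluorines stand further off from the reacting atoms.

Each product is an open-chain aldehyde, with O4 double-bonded to C9 and the methyl group and aryl ring both still on C7.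

The kind of energy and the medium stay the same throughout: electronic energy, in the gas phase; both levels are asked on one set of geometries, optimised at B3LYP-D3(BJ)/def2-SVP; the zero of both barriers is the reactant at its lowest located minimum; no lower barrier is named where the two lie within 1.0 kcal/mol.

At B3LYP-D3(BJ)/def2-SVP the calculation gives 22.3 kcal/mol for the 3-cyanophenyl member and 23.9 kcal/mol for the pentafluorophenyl member: the 3-cyanophenyl member has the lower one, by 1.6 kcal/mol.

At B3LYP-D3(BJ)/def2-TZVP the barrier is 19.9 kcal/mol for the 3-cyanophenyl member and 21.9 kcal/mol for the pentafluorophenyl member; between the two lies a gap of 2.0 kcal/mol, the 3-cyanophenyl member being the lower.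

Set against B3LYP-D3(BJ)/def2-SVP, B3LYP-D3(BJ)/def2-TZVP moves the 3-cyanophenyl member's barrier by -2.4 kcal/mol and the pentafluorophenyl member's by -2.0 kcal/mol; the pentafluorophenyl member's barrier less the 3-cyanophenyl member's makes a gap of +1.6 kcal/mol before the change and of +2.0 kcal/mol after, a move of 0.4 kcal/mol.

With 368 pairs of 264 reactions of this class counted, the median size of a barrier's move is 1.8 kcal/mol, that of a gap's move 0.3 kcal/mol; 0.6 kcal/mol or less holds for eight of ten gaps; among the 296 pairs with a called gap at B3LYP-D3(BJ)/def2-SVP the order is the same at B3LYP-D3(BJ)/def2-TZVP for 291, the other way round for none and too close to call for 5; this pair is one of those counted.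

As for a further pair of this class, the estimate of the gap at B3LYP-D3(BJ)/def2-TZVP is the gap at B3LYP-D3(BJ)/def2-SVP, to within 0.6 kcal/mol in eight cases of ten; against a gap's 0.3 kcal/mol, a barrier's own median move is 1.8 kcal/mol: twice as much or more; how true either level is lies outside these numbers.

This pair's own move of the gap, 0.4 kcal/mol, lies within the 0.6 kcal/mol of eight in ten; the order of the two holds, with the 3-cyanophenyl member the lower at B3LYP-D3(BJ)/def2-SVP as at B3LYP-D3(BJ)/def2-TZVP.

How often such an estimate holds was counted on some computed cases of the class; for further cases it may hold less often.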